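The bonds to be made and broken in `C[C:2]([CH3:9])=[C:5](C)[C:6](C1CC1)=[O:7]>>C[C:2](=[CH2:9])/[C:5](C)=[C:6](/C1CC1)[OH:7]` are H9-O7, which forms, and H9-C9, which breaks. The hydrogen H9 starts on the methyl carbon C9, and its destination is the carbonyl oxygen O7. Between these two atoms runs the chain C9, C2, C5, C6, O7. C2 carries a second methyl group, C5 carries a methyl group of its own, and C6 carries the cyclopropyl group, whose three-membered ring is drawn intact on both sides. The drawn double bonds shift along the chain: C9-C2 rises to a double bond, C2-C5 drops to a single bond, C5-C6 rises to a double bond, and C6-O7 drops to a single bond. As drawn, from left to right, this step is a [1,5] sigmatropic shift of hydrogen from a methyl group, cis to the carbonyl group, to the oxygen of an enone or enal, giving a dienol.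

The saddle point and the minima on both sides were optimised at B3LYP-D3(BJ)/def2-SVP, and each of the four other levels used here is a single point on those geometries. Two questions are open. How high is the barrier to carrying H9 from C9 to O7 at each level, and how far does each number lie from the one at the geometry's own level?

The setting, unless another is named: electronic energy, B3LYP-D3(BJ)/def2-SVP, the gas phase, with a barrier measured from the reactant at its lowest located minimum. On the optimised structures, the step has a barrier that comes to 26.5 kcal/mol above the reactant at its lowest located minimum, in electronic energy at B3LYP-D3(BJ)/def2-SVP in the gas phase. The first single point yields a barrier that comes to 28.0 kcal/mol above the reactant at its lowest located minimum, in electronic energy at B3LYP-D3(BJ)/def2-TZVP//B3LYP-D3(BJ)/def2-SVP in the gas phase. The second single point gives a barrier that comes to 24.8 kcal/mol above the reactant at its lowest located minimum, in electronic energy at PBE0-D3(BJ)/def2-SVP//B3LYP-D3(BJ)/def2-SVP in the gas phase. The third brings a barrier that comes to 29.6 kcal/mol above the reactant at its lowest located minimum, in electronic energy at M06-2X/6-311+G(d,p)//B3LYP-D3(BJ)/def2-SVP in the gas phase. The fourth single point arrives at a barrier that comes to 30.1 kcal/mol above the reactant at its lowest located minimum, in electronic energy at ωB97X-D/6-311+G(d,p)//B3LYP-D3(BJ)/def2-SVP in the gas phase.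

The same question applies to the dienol as a whole, set against the starting ketone. The optimised pair of minima has a reaction energy of 12.1 kcal/mol between the reactant and the product, each at its lowest located minimum, in electronic energy at B3LYP-D3(BJ)/def2-SVP in the gas phase. The first single point gives a reaction energy of 11.7 kcal/mol between the reactant and the product, each at its lowest located minimum, in electronic energy at B3LYP-D3(BJ)/def2-TZVP//B3LYP-D3(BJ)/def2-SVP in the gas phase. From the second comes a reaction energy of 11.5 kcal/mol between the reactant and the product, each at its lowest located minimum, in electronic energy at PBE0-D3(BJ)/def2-SVP//B3LYP-D3(BJ)/def2-SVP in the gas phase. The third yields a reaction energy of 10.4 kcal/mol between the reactant and the product, each at its lowest located minimum, in electronic energy at M06-2X/6-311+G(d,p)//B3LYP-D3(BJ)/def2-SVP in the gas phase. The fourth brings a reaction energy of 12.5 kcal/mol between the reactant and the product, each at its lowest located minimum, in electronic energy at ωB97X-D/6-311+G(d,p)//B3LYP-D3(BJ)/def2-SVP in the gas phase.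

That leaves the barrier shifts, taken in the same sequence. For the first single point, set against B3LYP-D3(BJ)/def2-SVP, B3LYP-D3(BJ)/def2-TZVP//B3LYP-D3(BJ)/def2-SVP raises the barrier, counted from the reactant at its lowest located minimum, by 1.5 kcal/mol; both barriers are in electronic energy in the gas phase. For the second, set against B3LYP-D3(BJ)/def2-SVP, PBE0-D3(BJ)/def2-SVP//B3LYP-D3(BJ)/def2-SVP lowers the barrier, counted from the reactant at its lowest located minimum, by 1.7 kcal/mol; both barriers are in electronic energy in the gas phase. For the third, set against B3LYP-D3(BJ)/def2-SVP, M06-2X/6-311+G(d,p)//B3LYP-D3(BJ)/def2-SVP raises the barrier, counted from the reactant at its lowest located minimum, by 3.1 kcal/mol; both barriers are in electronic energy in the gas phase. For the fourth, set against B3LYP-D3(BJ)/def2-SVP, ωB97X-D/6-311+G(d,p)//B3LYP-D3(BJ)/def2-SVP raises the barrier, counted from the reactant at its lowest located minimum, by 3.6 kcal/mol; both barriers are in electronic energy in the gas phase.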